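In `FC(F)(F)O[c:2]1nc[cH:1][n:5][n:8]1.CC(C)[C:9]#[CH:3]>>CC(C)[c:9]1[cH:1]cn[c:2](OC(F)(F)F)[cH:3]1.[N:5]#[N:8]` two new bonds have to be made, C2-C3 and C1-C9, and two have to be broken, C2-N8 and N5-C1. Read off the drawing, the ring of `FC(F)(F)O[c:2]1nc[cH:1][n:5][n:8]1` is six-membered and holds N5 and N8 as neighbours. C2, which bears the trifluoromethoxy group, is bonded to N8, and C1, which bears a hydrogen, is bonded to N5. The alkyne `[CH:3]#[C:9]C(C)C` brings its terminal carbon C3 and the carbon C9, which bears the isopropyl group. C3 bonds to C2 and C9 bonds to C1, so the new six-membered ring of `CC(C)[c:9]1[cH:1]cn[c:2](OC(F)(F)F)[cH:3]1` contains C1, C2, C3 and C9, and N5 and N8 leave as `N#N`.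

As drawn, from left to right, this step is a Diels-Alder reaction of a triazine or pyridazine with an alkyne in which dinitrogen leaves in the same kinetic step. From the saddle point the path followed at this level leads down to the aromatic ring and dinitrogen and passes the bicyclic adduct's geometry without stopping at a minimum.

The saddle point and the minima on both sides were optimised at B3LYP-D3(BJ)/def2-SVP, and every other level here is a single point on those geometries. Two questions stay open. How high does the barrier of this one saddle point come out at each level? And how far does each level stand from the value at the level of the geometry?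

unless something else is named, an energy here is an electronic energy at B3LYP-D3(BJ)/def2-SVP in the gas phase and a barrier is counted from the separated molecules. The two reactants have to pass a barrier that comes to 19.4 kcal/mol above the separated molecules, in electronic energy at B3LYP-D3(BJ)/def2-SVP in the gas phase. The first single point yields a barrier that comes to 19.2 kcal/mol above the separated molecules, in electronic energy at M06-2X/6-31G(d)//B3LYP-D3(BJ)/def2-SVP in the gas phase. The second single point brings a barrier that comes to 19.2 kcal/mol above the separated molecules, in electronic energy at PBE0-D3(BJ)/def2-TZVP//B3LYP-D3(BJ)/def2-SVP in the gas phase. The third single point returns a barrier that comes to 22.8 kcal/mol above the separated molecules, in electronic energy at ωB97M-V/def2-TZVP//B3LYP-D3(BJ)/def2-SVP in the gas phase.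

What of the two ends of the path? The product side holds the new ring and dinitrogen, and each level has its own number for the step as a whole. The level of the geometry assigns a reaction energy of -100.8 kcal/mol between the separate, relaxed molecules of the two sides, in electronic energy at B3LYP-D3(BJ)/def2-SVP in the gas phase. The first single point assigns a reaction energy of -102.8 kcal/mol between the separate, relaxed molecules of the two sides, in electronic energy at M06-2X/6-31G(d)//B3LYP-D3(BJ)/def2-SVP in the gas phase. The second brings a reaction energy of -100.6 kcal/mol between the separate, relaxed molecules of the two sides, in electronic energy at PBE0-D3(BJ)/def2-TZVP//B3LYP-D3(BJ)/def2-SVP in the gas phase. The third returns a reaction energy of -102.7 kcal/mol between the separate, relaxed molecules of the two sides, in electronic energy at ωB97M-V/def2-TZVP//B3LYP-D3(BJ)/def2-SVP in the gas phase.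

Now each level goes beside the level of the geometry, in the order used for the barriers. Set against B3LYP-D3(BJ)/def2-SVP, M06-2X/6-31G(d)//B3LYP-D3(BJ)/def2-SVP moves the barrier, counted from the separated molecules, by 0.2 kcal/mol: the two values count as about the same; both barriers are in electronic energy in the gas phase. For the next level in the series, set against B3LYP-D3(BJ)/def2-SVP, PBE0-D3(BJ)/def2-TZVP//B3LYP-D3(BJ)/def2-SVP moves the barrier, counted from the separated molecules, by 0.2 kcal/mol: the two values count as about the same; both barriers are in electronic energy in the gas phase. Finally, set against B3LYP-D3(BJ)/def2-SVP, ωB97M-V/def2-TZVP//B3LYP-D3(BJ)/def2-SVP raises the barrier, counted from the separated molecules, by 3.4 kcal/mol; both barriers are in electronic energy in the gas phase.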